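Study notes, one step: `CC(C)(c1cccc(C(F)(F)F)c1)[C:1]#[CH:5].Cl[B:6](Cl)[Cl:4]>>CC(C)(c1cccc(C(F)(F)F)c1)/[C:1](=[CH:5]/[Cl:4])[B:6](Cl)Cl`. Left side: C1 carries a quaternary carbon with two methyl groups and a benzene ring, and that ring has a trifluoromethyl group. C5 is the terminal alkyne carbon and carries its hydrogen and nothing else. B6 has three chlorines on it, Cl4 among them. Partner A is `[CH:5]#[C:1]C(C)(C)c1cccc(C(F)(F)F)c1`, which bears C1 and C5, and partner B is `Cl[B:6](Cl)[Cl:4]`, which bears Cl4 and B6. As drawn, from left to right, this step is a haloboration of an alkyne, boron and the halogen adding to one side over four centres. Comparing the two sides, C1-B6 and C5-Cl4 form and B6-Cl4 breaks, while C1-C5 is drawn triple on the left and double on the right. C5 keeps its hydrogen.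

By bond order is meant the Wiberg bond order in the IAO basis, by charge the IAO charge, at B3LYP-D3(BJ)/def2-SVP. Which of the two forming bonds has come further at the transition state? Does one bond change ahead of the others along the path? Which partner gives electrons? What does it cost to bend each partner into shape? And where does the step end?

The saddle point has C1-B6 at 1.72 Å and C5-Cl4 at 2.46 Å and B6-Cl4 at 1.93 Å at the transition state. As reference points, the structures at the ends have B6-Cl4 at 1.75 Å at the reactant end of the path, C1-B6 at 1.57 Å at the product end of the path and C5-Cl4 at 1.75 Å. How far has each bond come? C1-B6 stands at 66% of its change in bond order at the transition state. Next, C5-Cl4 stands at 22% of its change in bond order, and B6-Cl4 stands at 33% of its change in bond order. Along the path C1-B6 changes before C5-Cl4, and along the path C5-Cl4 and B6-Cl4 change together. Where does that put the saddle point overall? The three forming and breaking bonds have made 41% of their change in bond order on average at the transition state, and this is a central transition state. How many stages? Along the path the bonds change in one stage.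

Which partner gives electrons? Partner A has given up 0.33 e of charge at the transition state, and partner B has taken up 0.33 e of charge at the transition state. On the orbital side, the gap from the HOMO of partner B to the LUMO of partner A at B3LYP-D3(BJ)/def2-SVP, 7.6 eV, is larger than the gap from the HOMO of partner A to the LUMO of partner B at B3LYP-D3(BJ)/def2-SVP, 5.7 eV.

Unless something else is named, an energy here is a free energy (harmonic, 1 M) at ωB97M-V/def2-TZVP on geometries from B3LYP-D3(BJ)/def2-SVP in the gas phase and a barrier is counted from the separated molecules. How high is the step? The calculation gives a barrier of 30.0 kcal/mol above the separated molecules, in free energy (harmonic, 1 M) at ωB97M-V/def2-TZVP//B3LYP-D3(BJ)/def2-SVP in the gas phase. What does the bending cost? Here the 18.1 kcal/mol of electronic energy to distort partner A, the 30.0 kcal/mol of electronic energy to distort partner B and the electronic interaction energy of -34.2 kcal/mol between them add up to the barrier of 13.9 kcal/mol in electronic energy above the separated molecules at B3LYP-D3(BJ)/def2-SVP in the gas phase. The end of the step comes with a -2.4 kcal/mol reaction energy between the separate, relaxed molecules of the two sides, in free energy (harmonic, 1 M) at ωB97M-V/def2-TZVP//B3LYP-D3(BJ)/def2-SVP in the gas phase.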